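What do these two molecules do to each other's bonds, atom by atom, as they become one?

Look at the groups on the reacting atoms. On the left side of the step stands `c1ccc([C:6]#[N+:2][CH2-:3])cc1`, with a phenyl group on C6 and two hydrogens on C3, and beside it `c1cc([C:4]#[CH:1])ccn1`, with a pyridine ring on C4, joined through the ring carbon opposite its nitrogen, and one hydrogen on C1. On the right side stands `c1ccc([C:6]2=[N:2][CH2:3][C:4](c3ccncc3)=[CH:1]2)cc1`, a single molecule that carries both the phenyl group and the pyridine ring.

As drawn, from left to right, this step is a 1,3-dipolar cycloaddition of a nitrile ylide to an alkyne.

The ylide has a carbon-nitrogen triple bond, with a formal plus charge on N2 and a formal minus charge on C3. In the alkyne, C1 and C4 are the two carbons of the triple bond. Two bonds are new on the product side, and each of them joins one reactant to the other. C6-C1 forms at the end of the alkyne that bears the hydrogen, and C3-C4 forms at the end that bears the pyridine ring. No bond breaks as drawn. C1-C4 is a double bond on the product side, and the carbon-nitrogen triple bond of the ylide is a double bond there as well. N2 and C3 carry no formal charge in the product. The new molecule contains a five-membered ring with one nitrogen in it.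

Throughout this class two molecules become one; both reaction energies are differences between the separate, relaxed molecules of the two sides, product side less reactant side; a single level serves throughout, B3LYP-D3(BJ)/def2-SVP in the gas phase, for geometries and harmonic frequencies too; each species counts as an ideal gas at 1 atm, 298.15 K. The correction of this step is +18.8 kcal/mol: its reaction energy is -94.9 kcal/mol in electronic energy and -76.1 kcal/mol in free energy. +14.5 kcal/mol is the entropy term by itself: two freely moving molecules have become one, which trades translation and rotation for vibration; the remaining +4.3 kcal/mol of the correction comes from zero-point energy and thermal enthalpy. Over 22,021 computed steps of every class in which two molecules become one (up to 28 non-hydrogen atoms), around a median of +18.1 kcal/mol, four in five of the corrections lie from +16.1 kcal/mol to +19.7 kcal/mol; for a step whose class is not counted, that gives: electronic reaction energy plus 18.1 kcal/mol, margin 2.0 kcal/mol. The margin is too narrow for some kinds of joining, though, whose correction is only about 15 kcal/mol. Narrowed to this class (296 counted steps) the median correction is +19.5 kcal/mol and four in five fall between +18.7 kcal/mol and +20.5 kcal/mol; this step lies inside that range. For a further step of the class: add 19.5 kcal/mol to its electronic reaction energy to obtain the one in free energy; margin 1.0 kcal/mol, that range's farthest reach from its median; what the margin covers is the correction's spread, not the error of a reaction energy. Worked on this step, the rule by the count of molecules gives -76.8 kcal/mol; computed: -76.1 kcal/mol; 0.7 kcal/mol apart, inside the count's margin of 2.0 kcal/mol. The class's rule on this step: -94.9 kcal/mol plus 19.5 kcal/mol gives -75.4 kcal/mol, 0.7 kcal/mol from the computed -76.1 kcal/mol, inside the class's margin of 1.0 kcal/mol; here the two rules come equally near.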